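`CC(=O)c1cc[c:5](-[c:2]2[n:8][o:6][c:3](=O)[o:1]2)o1`

On the left of the step, the reacting carbon C5 is a furan ring carbon bonded to the ring oxygen, and an acetyl group stands on the other carbon next to that oxygen; C5 carries a five-membered ring through C2. The reaction as drawn is `CC(=O)c1cc[c:5](-[c:2]2[n:8][o:6][c:3](=O)[o:1]2)o1>>CC(=O)c1cc[c:5]([N:8]=[C:2]=[O:1])o1.O=[C:3]=[O:6]`. The step drawn here, read from left to right, is a loss of carbon dioxide from a dioxazolone to an isocyanate (the Lossen type). The reactant is one molecule, and its attached ring consists of C2, N8, O6, C3 and O1, with a carbonyl oxygen outside the ring on C3. C2 is bound to C5, with a double bond to N8 and a single bond to O1; N8 has O6 as its neighbour, and C3 lies between O6 and O1. The product side has two separate molecules. One is the acetyl-bearing furan, which carries at C5 a chain of N8, C2 and O1, with N8 as the atom on the ring. The other is carbon dioxide, made of C3, O6 and the carbonyl oxygen. The new bond is C5-N8. C5-C2, N8-O6 and C3-O1 are lost. C2-O1 rises to a double bond, and O6-C3 rises to a double bond as well. One set of geometries, optimised at B3LYP-D3(BJ)/def2-SVP, serves both levels; each reaction energy is taken between the separate, relaxed molecules of the two sides; the energies are electronic, in the gas phase. This step's reaction energy is -43.2 kcal/mol at M06-2X/def2-TZVP and -41.8 kcal/mol at ωB97M-V/def2-TZVP: the reaction energy shifts by +1.4 kcal/mol. In this class, with 256 steps counted, the median shift is +1.6 kcal/mol and eight of ten fall between +1.4 kcal/mol and +1.9 kcal/mol; this step, one of those counted, lies at the lower end of that span. On a further step of the class, the estimate of the reaction energy at ωB97M-V/def2-TZVP is the value at M06-2X/def2-TZVP plus 1.6 kcal/mol, usually to within 0.3 kcal/mol (how far the span above reaches from its median); what the margin covers is the shift's spread among the counted steps, not the error of either level. For this step the rule yields -43.2 kcal/mol plus 1.6 kcal/mol, that is -41.6 kcal/mol, where ωB97M-V/def2-TZVP gives -41.8 kcal/mol; 0.2 kcal/mol apart, inside the margin.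

How often such an estimate holds was counted on some computed cases of the class; for further cases it may hold less often.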